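`Cl[C@H:5]1[CH:1]=[CH:2][CH2:6]1`

Read from the structures, the one substituent other than hydrogen on the four reacting carbons is a chlorine atom on C5, in the reaction `Cl[C@H:5]1[CH:1]=[CH:2][CH2:6]1>>Cl/[CH:5]=[CH:1]\[CH:2]=[CH2:6]`. As drawn, from left to right, this step is an electrocyclic ring opening of a cyclobutene.

The reactant is a neutral molecule with one four-membered carbon ring, and that ring holds one carbon-carbon double bond. Going round the ring, the atoms run C5, C1, C2, C6 and back to C5. C1 and C2 are the two alkene carbons, and each carries one hydrogen. C5 is a saturated ring carbon bearing the chlorine and one hydrogen, and it is the one stereocentre drawn in the molecule. C6 is a methylene carbon bonded to C5 and C2, and it carries two hydrogens and no other group. The chlorine therefore sits directly on one end of the C5-C6 bond, while C1, next to C5, bears hydrogen alone. Both sides of the reaction hold four carbons, five hydrogens and one chlorine.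

Four bonds change, all among the same four carbons. C5-C6 breaks, and no new bond forms between carbons that were unbonded in the reactant. C5-C1 rises to a double bond, C2-C6 rises to a double bond, and C1-C2 drops to a single bond. The product is an open-chain diene with the ring gone. C5 is now an alkene carbon bearing the chlorine and one hydrogen, its stereocentre gone, and C6 is a methylene end. As drawn, the chlorine and C2 stand cis across the new C5-C1 double bond.

The geometries come from B3LYP-D3(BJ)/def2-SVP; the barriers, electronic energies in the gas phase, count from the reactant at its lowest located minimum. -1.8 kcal/mol: by so much this step's barrier moves from B3LYP-D3(BJ)/def2-SVP, 44.3 kcal/mol, to B3LYP-D3(BJ)/def2-TZVP, 42.5 kcal/mol. For that change the class's median is -2.1 kcal/mol over 208 steps computed alike; eight of ten lie between -2.4 kcal/mol and -1.6 kcal/mol; this step lies inside that span. Add the class's median to a barrier at B3LYP-D3(BJ)/def2-SVP: in eight of ten or more of these steps the sum lay within 0.5 kcal/mol of the barrier at B3LYP-D3(BJ)/def2-TZVP; on a next step of the class allow for as much. Tried on this step: 42.2 kcal/mol expected, 42.5 kcal/mol found at B3LYP-D3(BJ)/def2-TZVP: off by 0.3 kcal/mol, inside the allowance.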